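What could the forecaster see? The structures, the bonds that change, the level, the medium and the question. It saw no number of the calculation. I start where it started, with the drawing. I write the step down: `C/[CH:9]=[CH:2]/[CH:1]=[CH:4]/Cl.c1coc(C[CH:6]=[O:3])n1>>C[C@@H:9]1[CH:2]=[CH:1][C@H:4](Cl)[O:3][C@H:6]1Cc1ncco1`.

As drawn, from left to right, this step is a hetero-Diels-Alder reaction of a diene with a heterodienophile.

Partner A is `C/[CH:9]=[CH:2]/[CH:1]=[CH:4]/Cl`, which bears C1, C2, C4 and C9, and partner B is `[O:3]=[CH:6]Cc1ncco1`, which bears O3 and C6.

I read the atoms off. Partner A carries a methyl group on C9 and a chlorine on C4. Partner B has C6 double-bonded to O3, and a methylene group links C6 to a five-membered ring holding oxygen and nitrogen. Two bonds form: C9-C6 and C4-O3. The product is a six-membered ring with O3 in it. In the drawing C2-C1 rises to a double bond. C9-C2 and C1-C4 drop to single bonds, and C6-O3 drops to a single bond too. That much is certain from the structures. I fix it and move on.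

Now the forecaster's reasoning, starting with the barrier. The forecaster judged the aldehyde carbonyl a poor dienophile. It thought the diene only mildly polarised by the chlorine and the methyl group. It reasoned that the electronic match would be weak. The forecaster also reasoned that both reactants would lose translational and rotational freedom. It expected both costs to go into the barrier.

Then the lengths. The forecaster expected the two forming bonds to differ clearly at the transition state. It reasoned that the carbonyl carbon would be the electrophilic end. It expected the methyl-bearing terminus to be the nucleophilic end. C9-C6 should then be the advanced bond. The forecaster thought the oxygen end would lag. It reasoned that the chlorine on C4 would make that carbon less nucleophilic toward oxygen. It also judged the carbonyl oxygen a weaker partner. It therefore expected C4-O3 to be considerably longer.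

Last, the look of the transition state. The forecaster thought one bond would be well on its way and the other only beginning. It assumed the diene would have only partly lost its conjugation. It concluded that the transition state would be central overall.

Now the calculation. I take the saddle point first. The optimised structure has C9-C6 at 2.03 Å at the transition state. The forecast of 2.08 Å for C9-C6 proved 0.05 Å too long, which counts as a hit.

At the other terminus I find C4-O3 at 2.02 Å. The forecast of 2.45 Å for C4-O3 proved 0.43 Å too long.

For scale, the closed ring has C9-C6 at 1.53 Å at the product end of the path and C4-O3 at 1.37 Å.

Lengths alone leave me short. I need a second measure. By bond order is meant the Wiberg bond order in the IAO basis, by charge the IAO charge, at B3LYP-D3(BJ)/def2-SVP.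

How far have the forming bonds come? The calculation gives a bond order of 0.49 for C9-C6 at the transition state and a bond order of 0.35 for C4-O3. C9-C6 has made 50% of its change in bond order, and C4-O3 has made 33% of its change in bond order. What of the old bonds? The diene chain stands at a bond order of 1.46 for C2-C1, a bond order of 1.35 for C9-C2 and a bond order of 1.40 for C1-C4. The carbonyl bond has a bond order of 1.41 for C6-O3. The two forming bonds have made 41% of their change in bond order on average. As to the look of the saddle point, the blind forecast that the transition state would be central holds: this is a central transition state.

Next I check the charges along the path. For C6 the path shows 0.27 e on C6 at the reactant end of the path, then 0.15 e on C6 at the transition state. For O3 it shows -0.36 e on O3 at the reactant end of the path, then -0.46 e on O3 at the transition state. For C4 it shows -0.13 e on C4 at the reactant end of the path, then -0.01 e on C4 at the transition state.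

Energies remain. Here the level is B3LYP-D3(BJ)/def2-TZVP//B3LYP-D3(BJ)/def2-SVP in the gas phase, energies are told in free energy (low modes after Grimme, 1 M) and a barrier is measured from the separated molecules, save where something else is named. This step's numbers are for its exo transition state, which lies above the endo one.

The step as a whole comes out with a -6.2 kcal/mol reaction energy at B3LYP-D3(BJ)/def2-TZVP//B3LYP-D3(BJ)/def2-SVP in the gas phase, in free energy (low modes after Grimme, 1 M), between the separate, relaxed molecules of the two sides.

One question is left: how high is the climb? The calculation finds a barrier of 37.1 kcal/mol at B3LYP-D3(BJ)/def2-TZVP//B3LYP-D3(BJ)/def2-SVP in the gas phase, in free energy (low modes after Grimme, 1 M), above the separated molecules. The blind forecast of 32.0 kcal/mol for the barrier in free energy (low modes after Grimme, 1 M) above the separated molecules at B3LYP-D3(BJ)/def2-TZVP//B3LYP-D3(BJ)/def2-SVP in the gas phase proved 5.1 kcal/mol too low. With the geometries unchanged, a better level, ωB97M-V/def2-TZVP, gives this step a reaction energy of -14.0 kcal/mol in free energy.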